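`C[C:3]1(C)O[CH:7]=[N:9][C:6]1=O`

The ring of atoms in which the bonds change has four members at the saddle point, C3, C6, N9 and C7, in the reaction `C[C:3]1(C)O[CH:7]=[N:9][C:6]1=O>>C[C:3]1(C)O[C@@H:7]1[N:9]=[C:6]=O`. In this step, as in every member of its class, a carbon-carbon bond forms, a carbon-carbon bond breaks, a carbon-nitrogen single bond becomes a double bond and a carbon-nitrogen double bond becomes a single bond; the members are steps that start from one molecule, all from two public data sets and recomputed here. In the steps of one class the same bonds change and the same ones share an atom; the members have at most 10 non-hydrogen atoms. The reactant, `C[C:3]1(C)O[CH:7]=[N:9][C:6]1=O`, is a single molecule built on a five-membered ring of C3, the ring oxygen, C7, N9 and C6. C3 carries two methyl groups and is bonded to the ring oxygen and to C6. C6 is a carbonyl carbon, joined to C3 and N9. C7 bears one hydrogen and stands between the ring oxygen and N9, with a double bond to N9. N9 carries no hydrogen. Between the two structures, C3-C7 forms and C3-C6 breaks. C6-N9 rises to a double bond, and C7-N9 drops to a single bond. The new C3-C7 bond closes a three-membered ring of C3, C7 and the oxygen, the epoxide of the product `C[C:3]1(C)O[C@@H:7]1[N:9]=[C:6]=O`. C6 now stands outside the ring as the central carbon of an isocyanate group, double-bonded to N9 and to its oxygen, and this group hangs on C7 through N9. C7 is drawn as a stereocentre with one configuration. The two barriers are taken from the minimum at the reactant end of the path; one level serves throughout, B3LYP-D3(BJ)/def2-SVP in the gas phase, for geometries and harmonic frequencies too; in this class one molecule passes through the saddle point. Vibrations keep half a quantum each even at absolute zero: the zero-point energy; its change on the way to the saddle point goes into the barrier. In electronic energy the barrier is 85.8 kcal/mol, with zero-point energy 82.6 kcal/mol: this step's correction comes to -3.2 kcal/mol. -2.6 kcal/mol is the median correction over 139 of the class's steps, and -3.7 kcal/mol to -1.7 kcal/mol holds four in five of them; the step told here lies inside that range. To estimate a further step of this class, take 2.6 kcal/mol off its electronic barrier and expect to be within 1.1 kcal/mol, as for at least four in five counted steps. Checked on this step itself: 83.2 kcal/mol from the rule, 82.6 kcal/mol from the calculation, a distance of 0.6 kcal/mol, inside the margin.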